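How high is the barrier in `[CH2:4]=[NH+:2][CH2-:7].COC(=O)OC[C:8]#[CH:1]>>COC(=O)OC[C:8]1=[CH:1][CH2:4][NH:2][CH2:7]1`, and how long are the two forming bonds at its transition state?

Let us start with the first thought of a forecaster who had only these structures to go on. The forecaster judged the left-hand molecule to be a very reactive three-atom unit.

Before we follow that thought further, read the drawing with me, atom by atom. As drawn, from left to right, this step is a 1,3-dipolar cycloaddition of an azomethine ylide to an alkyne. Partner A is `[CH2:4]=[NH+:2][CH2-:7]`, which bears N2, C4 and C7, and partner B is `[CH:1]#[C:8]COC(=O)OC`, which bears C1 and C8. In partner A, N2 carries the positive charge and is bonded to both C4 and C7. C4 is double-bonded to N2, and C7 carries the negative charge as drawn. In partner B, C1 is the end of the triple bond and bears a hydrogen. C8 is the other alkyne carbon, and it bears the methylene group that leads on to the methyl carbonate. Two bonds form, C4-C1 and C7-C8. C4-N2 drops to a single bond. The product `COC(=O)OC[C:8]1=[CH:1][CH2:4][NH:2][CH2:7]1` holds a five-membered ring, and C1 and C8 stay joined in it by a double bond.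

Now back to the forecaster and the reasoning that came from that first look. It reasoned that the frontier orbitals of the two partners would lie close together. It also reasoned that partner A would need little bending to reach the transition state. The forecaster expected a low barrier above the complex of the two partners for these reasons.

The lengths came next in that reasoning. The forecaster argued that the carbonate group would make C8 the harder end to approach. The forecaster inferred that C4-C1 should be the shorter forming bond at the transition state, and that C7-C8 should be the longer one. It concluded that both distances would stay long because the barrier should be low and the reaction exothermic. The forecaster expected an early transition state for the same reason.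

With that reasoning laid out, we can turn to the calculation and take your questions one at a time. Your first question was the height of the barrier. Here the level is ωB97M-V/def2-TZVP//B3LYP-D3(BJ)/def2-SVP in the gas phase, energies are told in electronic energy and a barrier is measured from the complex of the two partners, save where something else is named. In the calculation, keeping the structures of the saddle point and of the minima on both sides as B3LYP-D3(BJ)/def2-SVP gave them, the barrier in electronic energy above the complex of the two partners in the gas phase is 1.5 kcal/mol at B3LYP-D3(BJ)/def2-SVP, 1.7 kcal/mol at B3LYP/6-31G(d), 0.5 kcal/mol at B3LYP-D3(BJ)/6-31G(d), 2.5 kcal/mol at ωB97X-D/def2-SVP and 2.2 kcal/mol at ωB97M-V/def2-TZVP. The blind forecast of 8.0 kcal/mol for the barrier in electronic energy above the complex of the two partners at ωB97M-V/def2-TZVP//B3LYP-D3(BJ)/def2-SVP in the gas phase was 5.8 kcal/mol too high. Across the whole step the computed result is a -85.7 kcal/mol reaction energy at ωB97M-V/def2-TZVP//B3LYP-D3(BJ)/def2-SVP in the gas phase, in electronic energy, between the minima at the two ends of the path.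

Your second question was the geometry, so let us look at the saddle point itself. It carries a single imaginary frequency of 229i cm-1, and the path has a single stage. Within that mode, C4-C1 makes up 58% of the stretching of the two forming bonds in the imaginary mode, and C7-C8 makes up 42% of the stretching of the two forming bonds in the imaginary mode. The optimised structure has C4-C1 measuring 2.52 Å at the transition state. The forecast of 2.22 Å for C4-C1 was 0.30 Å too short. For the second forming bond it has C7-C8 measuring 2.58 Å. The forecast of 2.42 Å for C7-C8 was 0.16 Å too short. To give those distances a scale, the closed ring has C4-C1 measuring 1.51 Å at the product end of the path and C7-C8 measuring 1.52 Å.

One question remains, and it is worth asking even though you left it out: how far along the path does the saddle point stand? The bond orders are of Wiberg's kind, in the IAO basis and the charges are IAO charges, at B3LYP-D3(BJ)/def2-SVP. The two new bonds appear as C4-C1 with a bond order of 0.20 at the transition state and C7-C8 with a bond order of 0.17. The bonds of the two partners stand at C4-N2 with a bond order of 1.38, C1-C8 with a bond order of 2.67 and N2-C7 with a bond order of 1.36. On the charges, partner A has given up 0.13 e of charge at the transition state, and partner B has taken up 0.13 e of charge at the transition state. Measured against the product, C4-C1 has covered 16% of the way to its product bond order at the transition state, and C7-C8 has covered 14% of the way to its product bond order. On average the two forming bonds stand at 15% of their change in bond order. The blind forecast that the transition state would be early holds: the saddle point is early.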